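`FC(F)(F)/[CH:4]=[CH:9]/[CH:8]=[CH2:1].N#Cc1cccc([CH:7]=[O:5])c1`

I start with the drawing. C4 carries the trifluoromethyl group, and its neighbour C9 carries a hydrogen. C1 is a methylene end, at the other end of the chain from C4. C7 is the aldehyde carbon: it bears a hydrogen and an aryl ring with a cyano group meta to it. O5 is double-bonded to C7 and bears nothing else.

I write the step down: `FC(F)(F)/[CH:4]=[CH:9]/[CH:8]=[CH2:1].N#Cc1cccc([CH:7]=[O:5])c1>>N#Cc1cccc([C@@H:7]2[CH2:1][CH:8]=[CH:9][C@H:4](C(F)(F)F)[O:5]2)c1`. The step drawn here, read from left to right, is a hetero-Diels-Alder reaction of a diene with a heterodienophile.

Now I read the changes. C1-C7 forms. C4-O5 forms. C7 is joined to C1 and O5 to C4, so a ring of six atoms closes. C7-O5 drops to a single bond. C1-C8 drops to a single bond, and so does C9-C4. C8-C9 rises to a double bond. The saddle point in hand is endo, and its reacting atoms form a ring of six atoms.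

What is open? How high is this saddle point above its start? Does one number answer that? Where does the step end?

I fix my terms before any number. Unless something else is named, an energy here is an electronic energy at ωB97M-V/def2-TZVP on geometries from B3LYP-D3(BJ)/def2-SVP in the gas phase and a barrier is counted from the separated molecules. The calculation gives a barrier of 25.6 kcal/mol at ωB97M-V/def2-TZVP//B3LYP-D3(BJ)/def2-SVP in the gas phase, in electronic energy, above the separated molecules.

Same saddle point, new bookkeeping. I add the zero-point term and write down a barrier of 27.4 kcal/mol at ωB97M-V/def2-TZVP//B3LYP-D3(BJ)/def2-SVP in the gas phase, in electronic energy with zero-point energy, above the separated molecules. Enthalpy is next, and I note a barrier of 26.5 kcal/mol at ωB97M-V/def2-TZVP//B3LYP-D3(BJ)/def2-SVP in the gas phase, in enthalpy, above the separated molecules.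

The free energy of activation is the difference in Gibbs free energy between the saddle point and the separated molecules in their standard state.

I take that kind now and reach a barrier of 41.4 kcal/mol at ωB97M-V/def2-TZVP//B3LYP-D3(BJ)/def2-SVP in the gas phase, in free energy (harmonic, 1 atm), above the separated molecules. I change the treatment of the low modes and note a barrier of 42.5 kcal/mol at ωB97M-V/def2-TZVP//B3LYP-D3(BJ)/def2-SVP in the gas phase, in free energy (low modes after Grimme, 1 atm), above the separated molecules. I keep the harmonic modes and change the standard state, which leaves a barrier of 39.5 kcal/mol at ωB97M-V/def2-TZVP//B3LYP-D3(BJ)/def2-SVP in the gas phase, in free energy (harmonic, 1 M), above the separated molecules. I make both changes and arrive at a barrier of 40.6 kcal/mol at ωB97M-V/def2-TZVP//B3LYP-D3(BJ)/def2-SVP in the gas phase, in free energy (low modes after Grimme, 1 M), above the separated molecules.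

Now I hold the structures still and change the method. Level after level on the same structures (the saddle point and the minima on both sides, from B3LYP-D3(BJ)/def2-SVP), the barrier in electronic energy above the separated molecules in the gas phase reads 19.9 kcal/mol at B3LYP-D3(BJ)/def2-SVP, 19.0 kcal/mol at B3LYP-D3(BJ)/6-31G(d), 25.1 kcal/mol at B3LYP-D3(BJ)/def2-TZVP, 21.4 kcal/mol at PBE0-D3(BJ)/def2-TZVP and 25.6 kcal/mol at ωB97M-V/def2-TZVP.

I compare each with the level of the geometry. I begin with the other small basis. With B3LYP-D3(BJ)/def2-SVP as the reference, B3LYP-D3(BJ)/6-31G(d)//B3LYP-D3(BJ)/def2-SVP moves the barrier, counted from the separated molecules, by no more than 0.9 kcal/mol, in electronic energy in the gas phase: the two values count as about the same. I stay with the same functional. With B3LYP-D3(BJ)/def2-SVP as the reference, B3LYP-D3(BJ)/def2-TZVP//B3LYP-D3(BJ)/def2-SVP gives a barrier, counted from the separated molecules, that is 5.2 kcal/mol higher, in electronic energy in the gas phase. I change the functional. With B3LYP-D3(BJ)/def2-SVP as the reference, PBE0-D3(BJ)/def2-TZVP//B3LYP-D3(BJ)/def2-SVP gives a barrier, counted from the separated molecules, that is 1.5 kcal/mol higher, in electronic energy in the gas phase.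

The continuum models come last. Going from the gas phase to a conductor-like polarizable continuum model of acetonitrile at B3LYP-D3(BJ)/def2-SVP, in electronic energy, raises the barrier, counted from the separated molecules, by 1.3 kcal/mol. I swap the model. Going from the gas phase to the SMD (solvation model based on density) continuum model of acetonitrile at B3LYP-D3(BJ)/def2-SVP, in electronic energy, raises the barrier, counted from the separated molecules, by 1.1 kcal/mol. I turn to the other solvent. Going from the gas phase to a conductor-like polarizable continuum model of toluene at B3LYP-D3(BJ)/def2-SVP, in electronic energy, moves the barrier, counted from the separated molecules, by 0.8 kcal/mol: the two values count as about the same. I swap the model once more. Going from the gas phase to the SMD (solvation model based on density) continuum model of toluene at B3LYP-D3(BJ)/def2-SVP, in electronic energy, raises the barrier, counted from the separated molecules, by 1.2 kcal/mol.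

That leaves the end of the path. The step has a reaction energy of -14.0 kcal/mol at B3LYP-D3(BJ)/def2-SVP in the gas phase, in electronic energy, between the minima at the two ends of the path. The step shows a reaction energy of -17.7 kcal/mol at ωB97M-V/def2-TZVP//B3LYP-D3(BJ)/def2-SVP in the gas phase, in electronic energy, between the minima at the two ends of the path.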